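`[F:3][C:5][F:4].Fc1ccc([C:8]#[C:2]c2ccccc2)cc1>>Fc1ccc([C:8]2=[C:2](c3ccccc3)[C:5]2([F:3])[F:4])cc1`

`[F:3][C:5][F:4].O=[N+]([O-])c1ccc([C:8]#[C:2]c2ccccc2)cc1>>O=[N+]([O-])c1ccc([C:8]2=[C:2](c3ccccc3)[C:5]2([F:3])[F:4])cc1`

The pair shown is made of two reactions of a single class: each time, from left to right as drawn, an addition of a singlet carbene to an alkyne (a cyclopropene forms).

One change separates the two drawings: a fluorine atom in the 4-fluorophenyl member, a nitro group in the 4-nitrophenyl member, each at the same ring position. Left-hand side, for both members: two separate molecules. One is the carbene, with C5 carrying F3 and F4 and nothing else. The other is an alkyne with the triple bond C8-C2, where C8 bears the ring with the changed group and C2 bears a plain phenyl ring. Right-hand side, for both members: one molecule, a cyclopropene, whose three-membered ring is made of C5, C8 and C2. New on the right are C5-C8 and C5-C2, so two bonds form. C8-C2, a triple bond on the left, is drawn as a double bond on the right, inside the new ring. Note to self: no bond is drawn as gone outright, and no atom leaves. Now the position of the changed group, on either side of either reaction: it stands on the ring carbon opposite the one bound to C8. That ring carbon bound to C8 is the atom next to the reacting centre, so the group stands further off: the aryl ring lies between it and C8, and C5 and C2 lie beyond C8.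

The four reaction energies are computed at B3LYP-D3(BJ)/def2-SVP for the gas phase; either member's reaction energy is a difference between the separate, relaxed molecules of the two sides: right-hand side less left-hand side; the same structures, optimised at B3LYP-D3(BJ)/def2-SVP, are used for both kinds of energy, and the harmonic frequencies come from that level; reaction energies are ranked with their signs, the more negative being the lower, and not ranked at 1.0 kcal/mol or less apart; the conditions behind a free energy are an ideal gas at 1 atm for each molecule, and 298.15 K; a product that is one molecule has less free motion than the two reactants had, and only the free energy counts that loss of entropy.

In electronic energy, -57.7 kcal/mol is computed as the reaction energy of the 4-fluorophenyl member, -56.6 kcal/mol as that of the 4-nitrophenyl member; the 4-fluorophenyl member's reaction energy is the lower of the two, by 1.1 kcal/mol.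

The 4-fluorophenyl member's reaction energy in free energy amounts to -42.5 kcal/mol, the 4-nitrophenyl member's to -41.6 kcal/mol: too close to call, the difference being 0.9 kcal/mol.

The difference, the 4-nitrophenyl member's reaction energy less the 4-fluorophenyl member's, is itself a reaction energy: that of a formal exchange, the 4-nitrophenyl member's reaction run forwards and the 4-fluorophenyl member's run backwards.

From electronic energy to free energy, +15.2 kcal/mol is the shift of the 4-fluorophenyl member's reaction energy and +15.0 kcal/mol that of the 4-nitrophenyl member's; with its sign, the difference is +1.1 kcal/mol before and +0.9 kcal/mol after the change, 0.2 kcal/mol apart.

From 147 reactions of this class 249 pairs were formed and counted: a pair's difference changes by a median of 0.4 kcal/mol, against 15.8 kcal/mol for a reaction energy alone, both as sizes; in eight pairs out of ten the change is 0.8 kcal/mol or less; of 101 pairs with a lower member in electronic energy, that member is still the lower in free energy in 63, the other one in none, and the call is too close in 38; the pairs counted for the class include this pair.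

On a further pair from this class, the difference in electronic energy serves as the estimate in free energy, to within 0.8 kcal/mol eight times out of ten; of the 101 ranked pairs the ranking survives in 63; one reaction energy alone shifts by 15.8 kcal/mol in the median, at least double the 0.4 kcal/mol of a difference; agreement between the two settings is counted; the accuracy of the harmonic treatment is a separate matter.

This pair's own difference changes by 0.2 kcal/mol between the two settings, within the rule's 0.8 kcal/mol; the ranking that can be given in electronic energy, with the 4-fluorophenyl member lower, is too close to call in free energy.

How often such an estimate holds was counted on some computed cases of the class; for further cases it may hold less often.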